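`C[Si](C)(C)C[NH2+:5][BH3-:2].O=[C:3]=[O:6]`

Let us put the one position that varies on the board: the group on N5. Nine groups are tried there: (trimethylsilyl)methyl, 4-fluorophenyl, 4-methoxyphenyl, cyclopropyl, 2-fluorophenyl, 4-bromophenyl, 4-methylphenyl, phenyl and cyclobutyl. The rest of the reaction is shared, and we write out one member in full: `C[Si](C)(C)C[NH2+:5][BH3-:2].O=[C:3]=[O:6]>>C[Si](C)(C)C[NH:5][BH2:2].O=[CH:3][OH:6]`.

What do all nine have in common? N5 carries H5, B2 carries H2, and both hydrogens travel to `O=[C:3]=[O:6]`. Two bonds form, H2-C3 and H5-O6, and two break, B2-H2 and H5-N5. In the same step C3-O6 drops to a single bond.

Now, what differs? The varied group stands on N5 itself, a reacting atom that gives up H5 and stays bonded to B2. Six members carry a benzene ring on N5, as in `[BH3-:2][NH2+:5]c1ccccc1`. In the 4-fluorophenyl, 4-bromophenyl, 4-methylphenyl and 4-methoxyphenyl members the added atom or group stands on the ring carbon across from the one bonded to N5, and in `[BH3-:2][NH2+:5]c1ccccc1F` a fluorine stands on the ring carbon next to the one bonded to N5. In the other three, N5 is bonded to a saturated carbon: `[BH3-][NH2+]C1CC1`, `[BH3-][NH2+]C1CCC1` and `[BH3-][NH2+]C[Si](C)(C)C`. The cyclopropyl and cyclobutyl groups are rings of three and four carbons. The (trimethylsilyl)methyl group is an open chain, a methylene carrying silicon with its three methyl groups.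

How high is the barrier, and how much does it move with the group? We need a common footing for the energies: barriers are counted from the complex of the two partners; unless something else is named they are given in electronic energy, in the gas phase, at ωB97M-V/def2-TZVP//B3LYP-D3(BJ)/def2-SVP. Let us take the members in pairs. The barrier in electronic energy above the complex of the two partners at ωB97M-V/def2-TZVP//B3LYP-D3(BJ)/def2-SVP in the gas phase for the (trimethylsilyl)methyl member, 27.2 kcal/mol, and that for the 4-fluorophenyl member, 27.2 kcal/mol, are about the same. Next, a benzene ring beside a three-carbon ring: the barrier in electronic energy above the complex of the two partners at ωB97M-V/def2-TZVP//B3LYP-D3(BJ)/def2-SVP in the gas phase for the 4-methoxyphenyl member, 26.9 kcal/mol, and that for the cyclopropyl member, 26.7 kcal/mol, are about the same. Two halogen-bearing rings make the next pair: the barrier in electronic energy above the complex of the two partners at ωB97M-V/def2-TZVP//B3LYP-D3(BJ)/def2-SVP in the gas phase for the 2-fluorophenyl member, 26.4 kcal/mol, and that for the 4-bromophenyl member, 27.1 kcal/mol, are about the same. The 4-methylphenyl ring goes beside the unsubstituted one: the barrier in electronic energy above the complex of the two partners at ωB97M-V/def2-TZVP//B3LYP-D3(BJ)/def2-SVP in the gas phase for the 4-methylphenyl member, 26.8 kcal/mol, and that for the phenyl member, 26.9 kcal/mol, are about the same. That leaves the cyclobutyl group, with a barrier for the cyclobutyl member of 27.8 kcal/mol in electronic energy above the complex of the two partners at ωB97M-V/def2-TZVP//B3LYP-D3(BJ)/def2-SVP in the gas phase. Over all nine groups on N5 we are looking at a range of 1.4 kcal/mol between the lowest and the highest value of the barrier in electronic energy above the complex of the two partners at ωB97M-V/def2-TZVP//B3LYP-D3(BJ)/def2-SVP in the gas phase in the series.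

What about the reaction energy, one quantity at a time? Among the benzene rings we have a reaction energy for the 4-methylphenyl member of -0.6 kcal/mol in electronic energy between the minima at the two ends of the path at ωB97M-V/def2-TZVP//B3LYP-D3(BJ)/def2-SVP in the gas phase. Staying with those rings, the calculation has a reaction energy for the 4-fluorophenyl member of 0.4 kcal/mol in electronic energy between the minima at the two ends of the path at ωB97M-V/def2-TZVP//B3LYP-D3(BJ)/def2-SVP in the gas phase. With a saturated carbon on N5, the board gets a reaction energy for the cyclopropyl member of 3.7 kcal/mol in electronic energy between the minima at the two ends of the path at ωB97M-V/def2-TZVP//B3LYP-D3(BJ)/def2-SVP in the gas phase. Beside it goes a reaction energy for the (trimethylsilyl)methyl member of 4.5 kcal/mol in electronic energy between the minima at the two ends of the path at ωB97M-V/def2-TZVP//B3LYP-D3(BJ)/def2-SVP in the gas phase. The third of these groups comes with a reaction energy for the cyclobutyl member of 5.2 kcal/mol in electronic energy between the minima at the two ends of the path at ωB97M-V/def2-TZVP//B3LYP-D3(BJ)/def2-SVP in the gas phase.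

Then the saddle point, and a word on terms: charges are IAO charges and bond orders are Wiberg bond orders in the IAO basis, at B3LYP-D3(BJ)/def2-SVP. Where on the path does it lie? The transition state is central in all nine members. How do the four moving bonds stand there? With the unsubstituted benzene ring we see lengths of 1.27 Å for H5-O6 and 1.27 Å for H2-C3 and 1.23 Å for H5-N5 and 1.47 Å for B2-H2 at the transition state of the phenyl member. The optimised structure with the silicon chain has lengths of 1.25 Å for H5-O6 and 1.23 Å for H2-C3 and 1.24 Å for H5-N5 and 1.56 Å for B2-H2 at the transition state of the (trimethylsilyl)methyl member. We can trace B2-H2 through further groups, starting with the two saturated rings: a B2-H2 distance of 1.52 Å at the transition state of the cyclopropyl member, and a B2-H2 distance of 1.54 Å at the transition state of the cyclobutyl member. Two substituted benzene rings give a B2-H2 distance of 1.46 Å at the transition state of the 2-fluorophenyl member, and a B2-H2 distance of 1.50 Å at the transition state of the 4-methoxyphenyl member.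

How do the bonds compare within one member? Let us ask it of the silicon chain. B2-H2 and H2-C3 are about equally far along at the transition state of the (trimethylsilyl)methyl member. Now the two hydrogens: at the transition state of the (trimethylsilyl)methyl member, H5-N5 is less advanced than H2-C3. And H5 on its way from N5 to O6? H5-O6 and H5-N5 are about equally far along at the transition state of the (trimethylsilyl)methyl member. Turning to the unsubstituted benzene ring, at the transition state of the phenyl member, H5-N5 and H5-O6 are about equally far along.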